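In `c1ccc([C@@H:1]2[CH:3]=[CH:8][O:4]2)nc1>>c1ccc(/[CH:1]=[CH:3]\[CH:8]=[O:4])nc1` one bond has to break, O4-C1, and none is made between atoms that were apart. O4-C8 rises to a double bond. C3-C1 rises to a double bond. C8-C3 drops to a single bond. The other three links of the ring all stay, and only their orders change.

The reactant `[CH:8]1=[CH:3][C@@H:1](c2ccccn2)[O:4]1` holds a four-membered ring of one oxygen and three carbons. Going round it, C1 is joined to C3, C3 to C8, C8 to O4, and O4 back to C1. As drawn, C3 and C8 share the double bond of the ring. C1 is the ring carbon with single bonds only; it carries a hydrogen and the pyridine ring, attached at the carbon next to the ring nitrogen. In the product `[O:4]=[CH:8]/[CH:3]=[CH:1]\c1ccccn1` an open chain runs from C1, still on the pyridine ring, through C3 and C8 to O4, the oxygen of an aldehyde group at the end of the chain. Reactant and product hold the same atoms, and none of the bonds of the pyridine ring is among those that change as drawn. As drawn, from left to right, this step is a four-electron ring opening of a 2H-oxete.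

For what comes now, barriers are counted from the minimum at the reactant end of the path; unless something else is named they are given in electronic energy, in the gas phase, at B3LYP-D3(BJ)/def2-SVP. Bond orders are Wiberg bond orders in the IAO basis.

How many stages does the path have? The path has a single stage.

The bond to watch along that path is O4-C1, the link between the ring oxygen and the carbon that bears the pyridine ring. 5% into the stretch of the path in which the bonds change, the electronic energy at B3LYP-D3(BJ)/def2-SVP in the gas phase stands at 5.0 kcal/mol above the minimum at the reactant end of the path; O4-C1 is 1.61 Å long (bond order 0.84).

Where does the transition state lie? The transition state lies at 57% of the stretch of the path in which the bonds change. What do the bond changes make of that place? Judged by how far the bond changes have come, the transition state is central. And where on the path is the one breaking bond half changed? O4-C1 is half changed at 57% of the stretch of the path in which the bonds change.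

How high does the climb to the transition state go? Here the calculation gives a 24.6 kcal/mol barrier in electronic energy above the minimum at the reactant end of the path at B3LYP-D3(BJ)/def2-SVP in the gas phase. Beside it stands a 29.5 kcal/mol barrier in electronic energy above the minimum at the reactant end of the path at ωB97M-V/def2-TZVP//B3LYP-D3(BJ)/def2-SVP in the gas phase.

How do C1 and O4 stand to each other beyond the transition state? 73% into the stretch of the path in which the bonds change, the electronic energy at B3LYP-D3(BJ)/def2-SVP in the gas phase stands at 20.9 kcal/mol above the minimum at the reactant end of the path; O4-C1 is 2.14 Å long (bond order 0.27). At 73% of that stretch the path is not yet at its end: the energy there lies 47.6 kcal/mol above the minimum at the product end of the path. The step as drawn carries a -26.7 kcal/mol reaction energy in electronic energy between the minima at the two ends of the path at B3LYP-D3(BJ)/def2-SVP in the gas phase.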